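`CC(C)(N[CH:5](C)C)[C:4](C)=[O:3]>>CC1(C)N[C:5](C)(C)[C:4]1(C)[OH:3]` is the first reaction and `N#[C:11][c:12]1[cH:13][o:7][cH:1][cH:9]1>>N#[C:11][CH:13]=[C:12]=[CH:9][CH:1]=[O:7]` is the second reaction. I take neither on trust. Each drawing gets read atom by atom.

Begin with what goes into the first reaction. The reactant `CC(C)(N[CH:5](C)C)[C:4](C)=[O:3]` is an open chain with a ketone at one end and a secondary amine in the middle. The carbonyl carbon C4 is double-bonded to O3 and bears a methyl group and a quaternary carbon. That quaternary carbon carries two methyl groups and the nitrogen. The nitrogen keeps one hydrogen and is bonded on its other side to C5. C5 is the central carbon of an isopropyl group, with two methyl groups and the single hydrogen H5. A ring is nowhere in this molecule, and neither is a hydroxyl group.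

Now the changes, bond by bond. C5-H5 breaks and O3-H5 forms: the hydrogen leaves carbon and arrives on oxygen. C5-C4 forms, which ties the isopropyl carbon to the former carbonyl carbon. C4-O3 drops to a single bond. At the saddle point the reacting atoms C5, H5, O3 and C4 form a ring of four atoms. Check the product `CC1(C)N[C:5](C)(C)[C:4]1(C)[OH:3]` against that list. O3 now carries the former H5: a hydroxyl group on C4. The new carbon-carbon bond has closed a ring. As drawn, that ring has four members, one nitrogen and three carbons. Two of the ring carbons carry two methyl groups each, the third a methyl group and the hydroxyl group; the nitrogen still has its hydrogen. The ketone is gone. What does the passage of H5 from C5 to O3 cost, with the ring closing in the same step?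

The level is ωB97M-V/def2-TZVP on geometries from B3LYP-D3(BJ)/def2-SVP in the gas phase throughout; each barrier is counted from the minimum at the reactant end of the path. Zero-point and thermal terms come from a frequency calculation at B3LYP-D3(BJ)/def2-SVP, at 298.15 K. The first reaction's barrier in kcal/mol: electronic energy 85.0; with zero-point energy 81.2; enthalpy 80.8; free energy (harmonic, 1 atm) 82.6; free energy (low modes after Grimme, 1 M) 82.0.

Now the second reaction, checked the same way. It starts from `N#[C:11][c:12]1[cH:13][o:7][cH:1][cH:9]1`, a furan that bears a cyano group. The ring as drawn has five members, four carbons and one oxygen. O7 is bonded to C13 and to C1; C13 is bonded to C12, C1 to C9, and C12 to C9. C12 bears the cyano carbon C11, while C13, C1 and C9 bear one hydrogen each. C13-O7 breaks, and with it the ring is open. C11-C12 breaks and C11-C13 forms: the cyano group moves from one ring carbon to its neighbour. Along the rest of the chain, C12-C9 gains double-bond character, C1-C9 drops to a single bond and O7-C1 rises to a double bond. The product `N#[C:11][CH:13]=[C:12]=[CH:9][CH:1]=[O:7]` is an open chain. C1 and O7 are now an aldehyde group. C13, C12 and C9 are an allene, two double bonds that share C12, and the cyano group stands on C13. Each of the three hydrogens stays on the carbon that bore it at the start.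

The barrier of the second reaction, kind by kind, in kcal/mol: 84.6 (electronic energy), 82.5 (with zero-point energy), 82.3 (enthalpy), 82.7 (free energy, harmonic, 1 atm), 82.7 (free energy, low modes after Grimme, 1 M). From 1 atm to 1 M neither free-energy barrier moves: in each reaction one species becomes one saddle point. The low modes' treatment after Grimme moves the first reaction's barrier by -0.6 and the second's by 0.0 kcal/mol in the last step, apart from the standard state.

Put the two drawings next to each other. One reaction closes a ring of four members, the other opens a ring of five. One starts from a chain of single bonds with a ketone in it, the other from a furan. Nitrogen is an amine in the first reaction and part of a cyano group in the second reaction, and in both it keeps its neighbours. Oxygen starts in a carbonyl group and ends in a hydroxyl group in the first reaction; in the second reaction it starts in the ring and ends in a carbonyl group. What migrates is a hydrogen atom in the first reaction and a cyano group in the second reaction. The two molecules differ also in size and in the number of hydrogens they carry, and the list of differences goes on. With the hydrogen shift set beside the cyano shift, one or more of the bonds that form or break in the first reaction end at a hydrogen atom, in the second reaction none does; both start from one molecule and end as one.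

H5 goes from C5 to O3, and among the 345 reactions from one molecule, where a hydrogen goes from carbon to oxygen, the zero-point step has a median of -4.1 and its first and last tenth at -5.2 and -2.9 kcal/mol: the first reaction's, -3.8 kcal/mol, lies between these two tenths. The furan opening keeps every hydrogen where it was: -2.1 kcal/mol is the second reaction's zero-point step; the 5,257 reactions from one molecule with no hydrogen among the atoms whose bonds form or break have a median of -1.9, with the first tenth at -3.3 and the last at -0.8 kcal/mol: it lies between the two tenths. Set the ring closure beside the ring opening: with zero-point energy the first reaction's barrier changes by -3.8 and the second reaction's by -2.1 kcal/mol: the lower step, by 1.7 kcal/mol, is the first reaction's. Counting off the drawings, the amino ketone has five methyl groups, one hydrogen on nitrogen and one on the isopropyl carbon, the furan one hydrogen on each of three carbons; above 2,500 cm-1 the first reaction has seventeen modes in the reactant and sixteen at the saddle point, the second three and three; in both the first count equals the number of bonds to hydrogen atoms; in the first reaction one bond to hydrogen breaks, C5-H5, and one such mode is missing at the saddle point; in the second reaction none breaks and none is missing. Beside the break of C5-H5, of the two zero-point steps the modes above 2,500 cm-1 give -4.5 in the first reaction and -0.2 kcal/mol in the second, 4.3 kcal/mol apart, the lower in the first reaction; all other modes together give +0.7 in the first and -1.9 kcal/mol in the second. For the hydrogen shift and the cyano shift held side by side, in this pair, as in 79 of 100 of its kind, the lower zero-point step is that of the reaction with a hydrogen among the atoms whose bonds form or break. The modes above 2,500 cm-1 are the stretches of the bonds to hydrogen; in the first reaction the one such bond that breaks has no stretch of that kind at the saddle point: it has become the motion over the barrier, which carries no zero-point energy: so the first reaction's barrier with zero-point energy falls. Last, ring closure against ring opening: the two barriers lie within 1.0 kcal/mol of each other at both ends of the series, in electronic energy and in free energy (low modes after Grimme, 1 M).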